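How high is the barrier for `CC[B:2](CC)[CH2:6][C:3](C(F)(F)F)=[O:9]>>CC[B:2](CC)[O:9][C:3](C(F)(F)F)=[CH2:6]`, and how far does that number differ from one level of theory to another?

Start with the bonds: B2-O9 forms and B2-C6 breaks. Read both sides of the arrow slowly and you can see what happens to the atoms that link them. On the left, boron sits on the methylene carbon C6, and C3 is a carbonyl carbon carrying the trifluoromethyl group. On the right, boron sits on the oxygen O9. C6-C3 rises to a double bond, and C3-O9 drops to a single bond. The two ethyl groups stay on boron, and the trifluoromethyl group stays on C3. The step drawn here, read from left to right, is a 1,3-shift of boron from carbon to oxygen in an alpha-boryl ketone.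

Your question needs a saddle point. That saddle point and the minima on both sides of it were optimised at B3LYP-D3(BJ)/def2-SVP, and each other level here is a single-point energy on those same geometries. Two things are open. How high does the saddle point stand above the reactant? And how far does that figure differ when the level changes and the structures stay as they are?

One note on the energies: unless the sentence names something else, read every energy as electronic energy at B3LYP-D3(BJ)/def2-SVP in the gas phase and every barrier as measured from the reactant at its lowest located minimum. Begin where the geometries were found. The calculation gives a 15.1 kcal/mol barrier in electronic energy above the reactant at its lowest located minimum at B3LYP-D3(BJ)/def2-SVP in the gas phase. The step as a whole has a reaction energy that comes to -19.5 kcal/mol in electronic energy between the reactant and the product, each at its lowest located minimum at B3LYP-D3(BJ)/def2-SVP in the gas phase.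

Now take the next level, on the same structures. Here the reactant faces a 15.5 kcal/mol barrier in electronic energy above the reactant at its lowest located minimum at B3LYP/6-31G(d)//B3LYP-D3(BJ)/def2-SVP in the gas phase. The step now has a reaction energy that comes to -19.9 kcal/mol in electronic energy between the reactant and the product, each at its lowest located minimum at B3LYP/6-31G(d)//B3LYP-D3(BJ)/def2-SVP in the gas phase. Set against B3LYP-D3(BJ)/def2-SVP, B3LYP/6-31G(d)//B3LYP-D3(BJ)/def2-SVP moves the barrier, counted from the reactant at its lowest located minimum, by 0.4 kcal/mol: the two values count as about the same; both barriers are in electronic energy in the gas phase.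

Two of the remaining levels differ only in basis set, so take them as a pair. With the one, the reactant faces a 15.0 kcal/mol barrier in electronic energy above the reactant at its lowest located minimum at ωB97X-D/def2-SVP//B3LYP-D3(BJ)/def2-SVP in the gas phase. The step has a reaction energy that comes to -17.1 kcal/mol in electronic energy between the reactant and the product, each at its lowest located minimum at ωB97X-D/def2-SVP//B3LYP-D3(BJ)/def2-SVP in the gas phase. Set against B3LYP-D3(BJ)/def2-SVP, ωB97X-D/def2-SVP//B3LYP-D3(BJ)/def2-SVP moves the barrier, counted from the reactant at its lowest located minimum, by 0.1 kcal/mol: the two values count as about the same; both barriers are in electronic energy in the gas phase.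

Its partner brings a 16.2 kcal/mol barrier in electronic energy above the reactant at its lowest located minimum at ωB97X-D/def2-TZVP//B3LYP-D3(BJ)/def2-SVP in the gas phase. For the whole step it brings a reaction energy that comes to -16.3 kcal/mol in electronic energy between the reactant and the product, each at its lowest located minimum at ωB97X-D/def2-TZVP//B3LYP-D3(BJ)/def2-SVP in the gas phase. Set against B3LYP-D3(BJ)/def2-SVP, ωB97X-D/def2-TZVP//B3LYP-D3(BJ)/def2-SVP raises the barrier, counted from the reactant at its lowest located minimum, by 1.1 kcal/mol; both barriers are in electronic energy in the gas phase.

That leaves one level, still on the same saddle point and minima. There the reactant faces a 13.8 kcal/mol barrier in electronic energy above the reactant at its lowest located minimum at M06-2X/def2-TZVP//B3LYP-D3(BJ)/def2-SVP in the gas phase. The step has a reaction energy that comes to -21.1 kcal/mol in electronic energy between the reactant and the product, each at its lowest located minimum at M06-2X/def2-TZVP//B3LYP-D3(BJ)/def2-SVP in the gas phase. Set against B3LYP-D3(BJ)/def2-SVP, M06-2X/def2-TZVP//B3LYP-D3(BJ)/def2-SVP lowers the barrier, counted from the reactant at its lowest located minimum, by 1.3 kcal/mol; both barriers are in electronic energy in the gas phase.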